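`CC(=O)OCC[S:9]C.C[CH2:8][Cl:5]`

Notes to self on this one. S9 carries a methyl group and a two-carbon chain that ends at the oxygen of an ester group. C8 is the methylene of an ethyl group: it carries a methyl group, two hydrogens and Cl5. The reaction as drawn: `CC(=O)OCC[S:9]C.C[CH2:8][Cl:5]>>CC(=O)OCC[S@+:9](C)[CH2:8]C.[Cl-:5]`. The step drawn here, read from left to right, is a bimolecular alkylation of a sulfide by an alkyl halide to a sulfonium salt. One bond forms and one breaks: S9-C8 forms, C8-Cl5 breaks. The sulfur is neutral on the left and carries the positive charge on the right, and Cl5 ends up as chloride. The ester group stays as drawn.

From the structures the forecaster expected one transition state with no hidden intermediate. It reasoned that S9 would be only a moderate nucleophile. It thought that the ester group two carbons away would dull S9 slightly. It thought that the methyl group beside C8 would make little difference. A mediocre leaving group in chloride should put the barrier on the high side. The forecaster reasoned that C8-Cl5 would change before S9-C8 since it mistakenly thought that bond weaker than the one being made (by usual bond energies, the carbon-chlorine bond is the stronger). It expected a late transition state since it assumed that the ion pair would lie uphill of the complex.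

Conventions for these notes: barriers are counted from the complex of the two partners; unless something else is named they are given in electronic energy, in a conductor-like polarizable continuum model of acetonitrile, at B3LYP-D3(BJ)/ma-def2-SVP (with p functions on hydrogen); the geometries were optimised in that medium too. The bond orders are of Wiberg's kind, in the IAO basis.

The atoms to watch are S9, C8 and Cl5: 4% into the stretch of the path in which the bonds change, the electronic energy at B3LYP-D3(BJ)/ma-def2-SVP (with p functions on hydrogen) in a conductor-like polarizable continuum model of acetonitrile stands at 6.6 kcal/mol above the complex of the two partners; S9-C8 is 2.95 Å long (bond order 0.05), C8-Cl5 is 1.97 Å long (0.85).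

Where does the transition state lie? The transition state comes at 47% of the stretch of the path in which the bonds change. Now C8 with its two neighbours S9 and Cl5: 47% into the stretch of the path in which the bonds change, the electronic energy at B3LYP-D3(BJ)/ma-def2-SVP (with p functions on hydrogen) in a conductor-like polarizable continuum model of acetonitrile stands at 16.9 kcal/mol above the complex of the two partners; S9-C8 is 2.53 Å long (bond order 0.37), C8-Cl5 is 2.43 Å long (0.41). At 47% of that stretch the path is not yet at its end: the energy there lies 24.9 kcal/mol above the minimum at the product end of the path. The calculation shows a reaction energy in electronic energy between the minima at the two ends of the path at B3LYP-D3(BJ)/ma-def2-SVP (with p functions on hydrogen) in a conductor-like polarizable continuum model of acetonitrile that comes to -8.0 kcal/mol.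

How high is the barrier? The calculation has a 24.5 kcal/mol barrier in electronic energy above the complex of the two partners at ωB97M-V/def2-TZVP//B3LYP-D3(BJ)/ma-def2-SVP (with p functions on hydrogen) in a conductor-like polarizable continuum model of acetonitrile. The path's own figure is a 16.9 kcal/mol barrier in electronic energy above the complex of the two partners at B3LYP-D3(BJ)/ma-def2-SVP (with p functions on hydrogen) in a conductor-like polarizable continuum model of acetonitrile. The blind forecast of 28.0 kcal/mol for the barrier in electronic energy above the complex of the two partners at B3LYP-D3(BJ)/ma-def2-SVP (with p functions on hydrogen) in a conductor-like polarizable continuum model of acetonitrile was 11.1 kcal/mol too high.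

For where the saddle point sits, the blind forecast that the transition state would be late does not hold: the two forming and breaking bonds have made 48% of their change in bond order at the transition state, on average: by that measure (under 40% early, over 60% late) it is central; where it lies on the way, in per cent of the stretch, is another measure. Regarding sequence, the blind forecast that C8-Cl5 would change before S9-C8 along the path has the numbers leaning in its favour: they put C8-Cl5 ahead, though not by enough on every measure for a firm call. The forecast that the path would run in one stage holds: the path has a single stage.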